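`O[C:9](O)=[O:4].C=[N:2][CH:5]=C`

What has to be made and broken among C9-N2, O4-C5 and C5-N2 in `O[C:9](O)=[O:4].C=[N:2][CH:5]=C>>C=[N:2][C:9](O)(O)[O:4][CH:5]=C`? The steps of one class all share one pattern of changing bonds between the same elements; in this step a carbon-nitrogen bond forms, a carbon-oxygen bond forms, a carbon-nitrogen bond breaks and a carbon-oxygen double bond becomes a single bond; the members are steps that start from two molecules, taken from a public data set and computed anew. Membership goes by the changing bonds and by which of them share an atom, not by what else the molecules bear; the largest member has 10 non-hydrogen atoms.

What are the two molecules? The one on the left, `[O:4]=[C:9](O)O`, is carbonic acid: C9 carries two hydroxyl groups and a double bond to O4. The other, `C=[CH:5][N:2]=C`, is an open chain of four heavy atoms with nitrogen in the second position. N2 has a double bond to a methylene carbon and a single bond to C5. C5 carries one hydrogen and a double bond to a terminal methylene carbon.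

Which atoms do the changes join? C9-N2 forms between the central carbon of the acid and the nitrogen of the chain. O4-C5 forms between the doubly bonded oxygen of the acid and the carbon next to that nitrogen. C5-N2 breaks, and the chain is cut there. C9-O4 drops to a single bond.

How are the four bonds linked? Each of C9, O4, C5 and N2 stands in two of them. At the saddle point the reacting atoms form a ring of four atoms, in the sequence C9, O4, C5, N2.

What is new in the product, `C=[CH:5][O:4][C:9](O)(O)[N:2]=C`? C9 now bears N2, O4 and the two hydroxyl groups, all by single bonds. O4 now has single bonds to C9 and C5. N2 bears C9 in place of C5, and C5 bears O4 in place of N2.

The two barriers are taken from the separated molecules; one level serves throughout, B3LYP-D3(BJ)/def2-SVP, for geometries and harmonic frequencies too; free energies are for ideal gases at 1 atm each, 298.15 K; in this class two molecules meet at the saddle point. From electronic to Gibbs free energy a barrier adds three changes: zero-point energy, thermal enthalpy, and entropy times minus the temperature. For this step the calculation gives 65.0 kcal/mol in electronic energy and 76.7 kcal/mol in free energy: its correction is +11.7 kcal/mol. The entropy term alone comes to +12.7 kcal/mol: at the saddle point two molecules move as one unit, and free motion has turned into vibration. The class is counted over 120 steps: their median correction is +14.0 kcal/mol, and four in five of them fall between +11.8 kcal/mol and +15.4 kcal/mol; the step told here lies under that range. An estimate for a further step of the class: its electronic barrier and 14.0 kcal/mol on top, give or take 2.2 kcal/mol; at least four counted steps in five bear that out. For this step the sum is 79.0 kcal/mol, the computed barrier 76.7 kcal/mol: a gap of 2.3 kcal/mol, outside the margin.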